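`[CH:5]#[N+:3][O-:7].[CH2:1]=[O:6]>>[CH:5]1=[N:3][O:7][CH2:1][O:6]1`

`C[C:5]#[N+:3][O-:7].[CH2:1]=[O:6]>>C[C:5]1=[N:3][O:7][CH2:1][O:6]1`

The two reactions drawn here belong to one class: read from left to right, each is a 1,3-dipolar cycloaddition of a nitrile oxide to a carbonyl group.

The hydrogen member and the methyl member share the same partner, formaldehyde, and the same reacting chain in the nitrile oxide: C5, N3 and O7, with a positive charge drawn on N3 and a negative charge on O7. In both reactions two bonds form: C5-O6 joins the nitrile carbon to the carbonyl oxygen, and O7-C1 joins the oxygen of the nitrile oxide to the carbonyl carbon. No bond breaks as drawn. C5-N3 drops from a triple to a double bond, and O6-C1 drops to a single bond. The one group that is changed sits directly on C5, an atom that gains a bond: a hydrogen atom in the hydrogen member, a methyl group in the methyl member. Each product is an uncharged five-membered ring of C5, N3, O7, C1 and O6, in which C1 is a methylene carbon between the two oxygens.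

The kind of energy and the medium stay the same throughout: electronic energy, in the gas phase; two barriers that lie 1.0 kcal/mol or less apart count as too close to call; the two barriers have one kind of zero: the separated molecules; the energies at both levels rest on the geometries optimised at B3LYP-D3(BJ)/def2-SVP. For the hydrogen member the barrier at B3LYP-D3(BJ)/def2-SVP is 11.7 kcal/mol, for the methyl member it is 7.6 kcal/mol; the methyl member's is the lower by 4.1 kcal/mol. At B3LYP-D3(BJ)/def2-TZVP the barrier is 12.8 kcal/mol for the hydrogen member and 8.8 kcal/mol for the methyl member: the methyl member has the lower one, by 4.0 kcal/mol. From B3LYP-D3(BJ)/def2-SVP to B3LYP-D3(BJ)/def2-TZVP the hydrogen member's barrier moves by +1.1 kcal/mol and the methyl member's by +1.2 kcal/mol; the gap, the methyl member's barrier less the hydrogen member's, goes from -4.1 kcal/mol to -4.0 kcal/mol: a move of 0.1 kcal/mol. Over 38 counted pairs, made of 39 reactions of this class, the same change of level moves a barrier by 2.5 kcal/mol in the median and a pair's gap by 0.3 kcal/mol, sizes without sign; eight of ten gaps move by 0.7 kcal/mol or less; counted over the 33 pairs whose gap is called at B3LYP-D3(BJ)/def2-SVP: the same order at B3LYP-D3(BJ)/def2-TZVP in 29, the other order in none, too close to call in 4; the count holds this pair too. Where a further pair of the class comes in, the gap at B3LYP-D3(BJ)/def2-TZVP is usually found within 0.7 kcal/mol of the gap at B3LYP-D3(BJ)/def2-SVP; a barrier by itself moves by 2.5 kcal/mol in the median, at least twice as far as a gap (0.3 kcal/mol); how true either level is lies outside these numbers. This pair's gap moves by 0.1 kcal/mol, within the 0.7 kcal/mol that eight of ten keep; the methyl member has the lower barrier at B3LYP-D3(BJ)/def2-SVP and at B3LYP-D3(BJ)/def2-TZVP alike: the order holds.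

How often such an estimate holds was counted on some computed cases of the class; for further cases it may hold less often.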